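The forecaster's first thought on seeing the two molecules went to their ends: a chain of four carbons with a dimethylamino group on one end, and an aldehyde with a difluoromethyl group on its carbon. The reaction as drawn is `CN(C)/[CH:8]=[CH:9]/[CH:6]=[CH2:1].FC(F)[CH:4]=[O:7]>>CN(C)[C@H:8]1[CH:9]=[CH:6][CH2:1][C@H:4](C(F)F)[O:7]1`. As drawn, from left to right, this step is a hetero-Diels-Alder reaction of a diene with a heterodienophile. Partner A is `[CH2:1]=[CH:6]/[CH:9]=[CH:8]/N(C)C`, which bears C1, C6, C8 and C9, and partner B is `[O:7]=[CH:4]C(F)F`, which bears C4 and O7.

Reading the drawing, C1-C4 and C8-O7 form, and a ring of six atoms closes through the oxygen. The dimethylamino group ends up on C8, next to that ring oxygen, and the difluoromethyl group ends up on C4, also next to it. In the chain C6-C9 rises to a double bond while C1-C6 and C9-C8 drop to single bonds, and C4-O7 drops to a single bond.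

The forecaster reasoned that the dimethylamino group would push electron density along the chain onto C1. It reasoned that the difluoromethyl group would pull density away from C4 and make that carbon very electrophilic. The forecaster expected C1-C4 to be well along at the saddle point. The forecaster expected C8-O7 to remain long and hardly started. It reasoned that charge piling up on C8 and O7 would leave those two atoms with little covalent contact yet. With one bond partly made and the other hardly begun, the transition state should sit early on the way to the product. The forecaster judged that a strong push and a strong pull should keep the barrier low. It reasoned that the attraction between the partners should nearly make up for the cost of distorting them.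

Geometry comes next, starting at the methylene end of the chain, where the aldehyde carbon comes in. The optimised structures give C1-C4 at 1.53 Å at the product end of the path and C1-C4 at 2.00 Å at the transition state. The forecast of 2.05 Å for C1-C4 is 0.05 Å longer than the calculated value and counts as a hit. At the oxygen end of the new ring, the same structures place C8-O7 at 1.45 Å at the product end of the path and C8-O7 at 2.32 Å at the transition state. The forecast of 2.60 Å for C8-O7 is 0.28 Å longer than the calculated value.

How far have the bonds come? Bond orders are Wiberg bond orders in the IAO basis and charges are IAO charges, at B3LYP-D3(BJ)/def2-SVP. The two new bonds show a bond order of 0.49 for C1-C4 at the transition state and a bond order of 0.15 for C8-O7. C1-C4 has covered 47% of the way to its product bond order, and C8-O7 has covered 16% of the way to its product bond order. On average the two forming bonds stand at 32% of their change in bond order. The blind forecast that the transition state would be early holds: this is an early transition state. Along the path the bonds change in one stage, and at the transition state, C1-C4 is further along than C8-O7.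

Down the chain, from the methylene end, the structure has a bond order of 1.36 for C1-C6 at the transition state, a bond order of 1.47 for C6-C9 and a bond order of 1.34 for C9-C8. On the aldehyde side the calculation has a bond order of 1.47 for C4-O7.

Charge moves between the molecules as well. Partner A has given up 0.38 e of charge at the transition state, and partner B has taken up 0.38 e of charge at the transition state. For the oxygen, the structures give a charge of -0.36 e on O7 at the reactant end of the path and a charge of -0.54 e on O7 at the transition state. For the carbon that bears the amino group, they give a charge of 0.00 e on C8 at the reactant end of the path and a charge of 0.09 e on C8 at the transition state. The aldehyde carbon has a charge of 0.22 e on C4 at the reactant end of the path and a charge of 0.14 e on C4 at the transition state. The methylene end has a charge of -0.35 e on C1 at the reactant end of the path and a charge of -0.33 e on C1 at the transition state.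

What does all this cost in energy? Unless something else is named, an energy here is an enthalpy at ωB97M-V/def2-TZVP on geometries from B3LYP-D3(BJ)/def2-SVP in the gas phase and a barrier is counted from the separated molecules. Each partner has to be bent out of its relaxed shape to reach the geometry of the saddle point. The electronic distortion energy of partner B at B3LYP-D3(BJ)/def2-SVP in the gas phase, 16.4 kcal/mol, is smaller than that of partner A, 20.5 kcal/mol. Against those costs stands an electronic interaction energy of -36.2 kcal/mol between the two distorted partners at the transition state at B3LYP-D3(BJ)/def2-SVP in the gas phase. Over the whole step the calculation has a reaction energy of -29.0 kcal/mol between the separate, relaxed molecules of the two sides, in enthalpy at ωB97M-V/def2-TZVP//B3LYP-D3(BJ)/def2-SVP in the gas phase.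

The climb itself comes last. One set of structures, the saddle point and the minima on both sides as optimised at B3LYP-D3(BJ)/def2-SVP, gives a barrier in enthalpy above the separated molecules in the gas phase of 2.1 kcal/mol at B3LYP-D3(BJ)/def2-SVP, 7.4 kcal/mol at M06-2X/def2-TZVP, 7.0 kcal/mol at ωB97X-D/6-311+G(d,p), 5.1 kcal/mol at ωB97X-D/def2-SVP and 7.8 kcal/mol at ωB97M-V/def2-TZVP. The blind forecast of 7.0 kcal/mol for the barrier in enthalpy above the separated molecules at ωB97M-V/def2-TZVP//B3LYP-D3(BJ)/def2-SVP in the gas phase lies 0.8 kcal/mol under the calculated value and counts as a hit.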